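`F[C:3]1=[CH:1][CH:7]=[CH:2][C@H:4]1[SiH3:6]>>F[C:3]1([SiH3:6])[CH:1]=[CH:7][CH:2]=[CH:4]1`

`C[Si](C)(C)O[C:3]1=[CH:1][CH:7]=[CH:2][C@@H:4]1[SiH3:6]>>C[Si](C)(C)O[C:3]1([SiH3:6])[CH:1]=[CH:7][CH:2]=[CH:4]1`

The pair shown is made of two reactions of a single class: from left to right as drawn, a [1,5]-sigmatropic shift of a silyl group around a cyclopentadiene ring each time.

The two reactions differ in one group: the fluoro member carries a fluorine atom on C3, and the trimethylsiloxy member carries a trimethylsiloxy group there, bonded to C3 through its oxygen atom. Each side of each reaction holds a cyclopentadiene ring of five carbon atoms. On the left-hand side, C4 is the saturated ring atom, and it bears a hydrogen atom and the silyl group, whose silicon atom is Si6. On the right-hand side, C3 is the saturated ring atom, and it bears the silyl group and the varied group. The bond changes are the same in both members. The right-hand side has the new bond Si6-C3, and Si6-C4 is lost. In the ring, C4-C2 and C1-C7 rise to double bonds, and C3-C1 and C7-C2 drop to single bonds. The varied group stands directly on C3 on both sides, so it is attached to an atom whose bonds change. On the left-hand side, that atom is the ring neighbour of C4, the other silicon-bonded position of the drawing.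

Lower means further towards the negative; at 1.0 kcal/mol or less apart, two reaction energies are too close to call; either member's reaction energy is a difference between the reactant and the product, each at its lowest located minimum: right-hand side less left-hand side; the four numbers rest on the structures optimised at B3LYP-D3(BJ)/def2-SVP; the reaction energies compared are electronic ones, for the gas phase.

For the reaction energy at B3LYP-D3(BJ)/def2-SVP the calculation returns 9.3 kcal/mol for the fluoro member and 10.4 kcal/mol for the trimethylsiloxy member, so that the fluoro member lies 1.1 kcal/mol lower.

The fluoro member's reaction energy at B3LYP-D3(BJ)/def2-TZVP amounts to 8.2 kcal/mol, the trimethylsiloxy member's to 10.1 kcal/mol, so that the fluoro member lies 1.9 kcal/mol lower.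

The difference, the trimethylsiloxy member's reaction energy less the fluoro member's, is what a formal exchange would cost or give: the trimethylsiloxy member's reaction forwards together with the fluoro member's backwards.

The fluoro member's reaction energy shifts by -1.1 kcal/mol between B3LYP-D3(BJ)/def2-SVP and B3LYP-D3(BJ)/def2-TZVP; the trimethylsiloxy member's shifts by -0.3 kcal/mol; the difference was +1.1 kcal/mol and becomes +1.9 kcal/mol: a change of 0.8 kcal/mol.

In this class, where 132 pairs of 107 reactions are counted, one reaction energy shifts by 0.4 kcal/mol and a pair's difference by 0.4 kcal/mol (median sizes); in eight pairs out of ten the difference changes by 0.8 kcal/mol at most; for the 112 pairs that can be ranked at B3LYP-D3(BJ)/def2-SVP, the ranking at B3LYP-D3(BJ)/def2-TZVP is the same in 101, reversed in none and too close to call in 11; this pair is part of that count.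

Looking ahead to the next pair of this class, no correction is applied: the difference at B3LYP-D3(BJ)/def2-SVP is taken over at B3LYP-D3(BJ)/def2-TZVP, and eight times out of ten that misses by 0.8 kcal/mol or less; in 101 of the 112 ranked pairs the lower member stays the same; single reaction energies are shifted no more than differences in this class: 0.4 kcal/mol against 0.4 kcal/mol in the median; the 0.8 kcal/mol reflects how the differences scatter, not how accurate either level is.

For this pair the rule is off by 0.8 kcal/mol, a miss within the 0.8 kcal/mol that covers eight pairs in ten; and the fluoro member keeps the lower reaction energy from B3LYP-D3(BJ)/def2-SVP to B3LYP-D3(BJ)/def2-TZVP.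

How often such an estimate holds was counted on some computed cases of the class; for further cases it may hold less often.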